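Problem as set: take the ring closure `C[C:1](/[C:5](N)=[CH:2]\N)=[C:6](/C)N>>C[C:1]1=[C:5](N)[CH:2](N)[C:6]1(C)N`. How high is the barrier, and where does the transition state sit between the two sides? The convention for the answer goes like this: energies are given in electronic energy at B3LYP-D3/TZVP in the gas phase, unless something else is named, and a barrier is counted from the reactant as the data set optimised it on its own. The RGD1 data set gives the energies, at B3LYP-D3/TZVP; ours, on the set's geometries, are the bond orders and charges, at B3LYP-D3(BJ)/def2-SVP; the set assigned the saddle point to this reaction with a trained classifier, and it reports no path followed from it at a DFT level.

Solution, beginning with the drawn structures. The reactant `C/[C:6](N)=[C:1](C)\[C:5](N)=[CH:2]/N` is an open chain of four labelled carbons, C6, C1, C5 and C2, with double bonds drawn at the two outer positions and a single bond in the middle. Amino groups stand on C6, C5 and C2, methyl groups on C1 and C6. The product `C[C:1]1=[C:5](N)[CH:2](N)[C:6]1(C)N` is a four-membered ring made of the same four carbons. Comparing the two drawings gives the list of changes. C6-C2 forms. C5-C2 drops to a single bond. C1-C6 drops to a single bond. C5-C1 rises to a double bond. The reacting atoms at the saddle point therefore make a ring of four, and the questions left are how long the new bond is there, how much of it exists, and what the climb costs.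

Now what one would say without numbers. The forecaster reasoned that the conjugated chain would have to give up its delocalisation before the new sigma bond is worth much. It thought that the amino groups on the two terminal carbons would lose their conjugation in the product, and it expected the small ring to cost energy on top of that. The forecaster argued that donor groups on the termini should ease the twisting somewhat, but it judged that they could not make up for those costs. It also expected the doubly substituted C6 to resist being brought toward the substituents on C2. The forecaster concluded that the barrier should lie somewhat above that of the unsubstituted closure. For the forming bond the forecaster expected a slightly longer separation than in an unsubstituted diene, since it thought the donor groups would delay bond formation.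

First question, the geometry of the new bond. The calculation gives C6-C2 at 2.25 Å at the transition state. On that distance: the forecast of 2.20 Å for C6-C2 is 0.05 Å shorter than the calculated value and counts as a hit.

Second question, how much bonding is there. A note on terms: by bond order is meant the Wiberg bond order in the IAO basis, by charge the IAO charge, at B3LYP-D3(BJ)/def2-SVP on the data set's geometries. The calculation gives C6-C2 with a bond order of 0.41 at the transition state, and C6-C2 has made 42% of its change in bond order. Around the rest of the ring it gives C5-C2 with a bond order of 1.24, C5-C1 with a bond order of 1.45 and C1-C6 with a bond order of 1.21. The two carbons that join are polarised against each other: the calculation finds C2 with a charge of -0.13 e and C6 with a charge of 0.14 e. On the position of the saddle point: the transition state is central.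

Third question, the energies. For the climb the calculation gives a barrier in electronic energy at B3LYP-D3/TZVP in the gas phase (above the reactant as the data set optimised it on its own) that comes to 38.7 kcal/mol. On the barrier: the blind forecast of 40.0 kcal/mol for the barrier in electronic energy at B3LYP-D3/TZVP in the gas phase (above the reactant as the data set optimised it on its own) lies 1.3 kcal/mol over the calculated value and counts as a hit. Between the two sides the calculation gives a reaction energy in electronic energy at B3LYP-D3/TZVP in the gas phase (between the molecules of the two sides, each as the data set optimised it on its own) that comes to 8.4 kcal/mol. For the ring opening, the way back, it gives a reverse barrier of 30.4 kcal/mol in electronic energy at B3LYP-D3/TZVP in the gas phase (above the product as the data set optimised it on its own).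

Answer: a barrier of 38.7 kcal/mol in electronic energy at B3LYP-D3/TZVP in the gas phase (above the reactant as the data set optimised it on its own); a central transition state.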